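Notes on one step: `C=C[N:1]=[N+:4]=[N-:7].CC(C)OC[C:9]#[CH:8]>>C=C[n:1]1[n:4][n:7][cH:8][c:9]1COC(C)C`. Groups first. N1 carries the vinyl group, N4 sits in the middle of the chain of three nitrogens, and N7 is the bare end of that chain. C8 is the alkyne end and carries its hydrogen, while C9 carries the methylene that leads through the ether oxygen to the isopropyl group. Partner A is `C=C[N:1]=[N+:4]=[N-:7]`, which bears N1, N4 and N7, and partner B is `[CH:8]#[C:9]COC(C)C`, which bears C8 and C9. The step drawn here, read from left to right, is a 1,3-dipolar cycloaddition of an azide to an alkyne.

Two bonds form, N1-C9 and N7-C8. Nothing is drawn as breaking. The product as drawn has a five-membered ring of three nitrogens and two carbons. The vinyl group and the ether side chain end up on neighbouring ring atoms, N1 and C9.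

What can be expected from the drawing alone? The forecaster reasoned that neither partner was strongly activated. It reasoned that this orientation brought the two substituted ends together at N1-C9. Both points would make for a barrier above that of the unsubstituted parent. On the geometry, the forecaster mistook N7 for the more nucleophilic end of the azide, which is in fact the substituted nitrogen, N1. It also reasoned that C8 was the more accessible end of the alkyne. So N7-C8 should be the shorter bond and further along, and N1-C9 should trail it.

Now the saddle point itself. The optimised structure has lengths of 2.22 Å for N1-C9 and 2.14 Å for N7-C8 at the transition state. The forecast of 2.30 Å for N1-C9 turned out 0.08 Å too long, which counts as a hit. For the second contact, the forecast of 2.15 Å for N7-C8 turned out 0.01 Å too long, which counts as a hit. For scale, the bonds in the finished ring are N1-C9 at 1.37 Å at the product end of the path and N7-C8 at 1.36 Å.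

A note before talking about progress: the charges are IAO charges and the bond orders are of Wiberg's kind, in the IAO basis, at B3LYP-D3(BJ)/def2-SVP. How far has each forming bond come? N1-C9 has made 20% of its change in bond order at the transition state, and N7-C8 has made 24% of its change in bond order. The two forming bonds have made 22% of their change in bond order on average. The blind forecast that N7-C8 would be further along than N1-C9 at the transition state does not hold: at the transition state, N7-C8 and N1-C9 are about equally far along. Within the partners, the saddle point keeps a bond order of 2.11 for N4-N7 at the transition state and a bond order of 2.53 for C9-C8. This is an early transition state, and the path runs in one stage.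

Which partner gives electrons? Partner B has given up 0.04 e of charge at the transition state, and partner A has taken up 0.04 e of charge at the transition state. On the orbital side, the gap from the HOMO of partner A to the LUMO of partner B at B3LYP-D3(BJ)/def2-SVP, 7.2 eV, is larger than the gap from the HOMO of partner B to the LUMO of partner A at B3LYP-D3(BJ)/def2-SVP, 6.1 eV.

Energies next, and the convention goes down here: unless something else is named, an energy here is an electronic energy at ωB97M-V/def2-TZVP on geometries from B3LYP-D3(BJ)/def2-SVP in the gas phase and a barrier is counted from the complex of the two partners. What does it cost to bend each partner into shape? The electronic distortion energy of partner A at B3LYP-D3(BJ)/def2-SVP in the gas phase, 18.4 kcal/mol, is larger than that of partner B, 8.4 kcal/mol. Between the two bent partners the calculation has an electronic interaction energy of -16.3 kcal/mol between the two distorted partners at the transition state at B3LYP-D3(BJ)/def2-SVP in the gas phase.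

How high is the climb? This step has a barrier that comes to 21.6 kcal/mol above the complex of the two partners, in electronic energy at ωB97M-V/def2-TZVP//B3LYP-D3(BJ)/def2-SVP in the gas phase. The blind forecast of 25.0 kcal/mol for the barrier in electronic energy above the complex of the two partners at ωB97M-V/def2-TZVP//B3LYP-D3(BJ)/def2-SVP in the gas phase turned out 3.4 kcal/mol too high. And where does the step end? The path closes with a reaction energy that comes to -70.2 kcal/mol between the minima at the two ends of the path, in electronic energy at ωB97M-V/def2-TZVP//B3LYP-D3(BJ)/def2-SVP in the gas phase.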